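`CCOC(=O)[N-:8]/[N+:7](C)=[N:1]/C.CC(=O)[C:3]#[CH:2]`

Bonds to make: N1-C2 and N8-C3, both new on the right-hand side of `CCOC(=O)[N-:8]/[N+:7](C)=[N:1]/C.CC(=O)[C:3]#[CH:2]>>CCOC(=O)[N:8]1[N:7](C)[N:1](C)[CH:2]=[C:3]1C(C)=O`.

The step drawn here, read from left to right, is a 1,3-dipolar cycloaddition of an azimine to an alkyne.

Left side, the azimine: an open chain of three nitrogens, running N8, N7, N1. N8 is the end with the formal negative charge, and it carries the ethoxycarbonyl group. N7 is the middle atom, with the formal positive charge and a methyl group of its own. N1 is the other end; it has a methyl group too and is double-bonded to N7. Left side, the alkyne: a ketone with a terminal triple bond. C2 is the terminal alkyne carbon and bears a hydrogen. C3 is the inner alkyne carbon and bears the acetyl group.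

Right side: one molecule, a neutral five-membered ring with three nitrogens in a row. Note the direction of addition: the methyl-bearing end N1 bonds to the hydrogen-bearing C2, and the ester-bearing end N8 bonds to the acetyl-bearing C3. No bond is lost outright. N1-N7 drops to a single bond. C2-C3 drops to a double bond. The formal charges at N8 and N7 are gone as well. Each of the three nitrogens now has three single bonds. As drawn, the ethoxycarbonyl group on N8 and the acetyl group on C3 stand on neighbouring ring atoms, and the methyl group on N1 stands on the ring atom next to C2, which keeps its hydrogen.

All energies are electronic energies in the gas phase; each reaction energy is taken between the separate, relaxed molecules of the two sides; one set of geometries, optimised at B3LYP-D3(BJ)/def2-SVP, serves both levels.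

This step's reaction energy is -71.6 kcal/mol at B3LYP-D3(BJ)/def2-SVP and -60.7 kcal/mol at B3LYP-D3(BJ)/def2-TZVP; that is a shift of +10.9 kcal/mol.

Within the class, over 413 counted steps, the same change of level shifts the reaction energy by +9.5 kcal/mol in the median, by +7.8 kcal/mol to +11.4 kcal/mol in eight of ten; this step, one of those counted, lies inside that span.

On a further step of the class, its reaction energy at B3LYP-D3(BJ)/def2-SVP plus 9.5 kcal/mol stands for the one at B3LYP-D3(BJ)/def2-TZVP; the margin is 1.9 kcal/mol, as far as that span reaches from the median; the margin is on the shift between the two levels alone, not on how accurate either level is.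

This step by the rule: -71.6 kcal/mol plus 9.5 kcal/mol comes to -62.1 kcal/mol, where B3LYP-D3(BJ)/def2-TZVP gives -60.7 kcal/mol, a gap of 1.4 kcal/mol, inside the margin.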